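Bonds to track in `FC(F)(F)O[C:6]1=[C:2](C(F)(F)F)[CH2:9][N:5]=[N:4][CH2:7]1>>FC(F)(F)O[C:6]([C:2](C(F)(F)F)=[CH2:9])=[CH2:7].[N:5]#[N:4]`: C9-N5 and C7-N4 are the ones to break, and C9-C2, C6-C7, N4-N5 and C2-C6 are the ones that stay and change order.

The step drawn here, read from left to right, is a retro-Diels-Alder loss of dinitrogen from a 3,6-dihydropyridazine to a diene.

Now the structures, slowly. The reactant is `FC(F)(F)O[C:6]1=[C:2](C(F)(F)F)[CH2:9][N:5]=[N:4][CH2:7]1`, a single six-membered ring. Going round it, the atoms are C6, C2, C9, N5, N4, C7 and back to C6. Two double bonds are drawn in that ring, one between C6 and C2 and one between N4 and N5, and the other four ring bonds are drawn single. C9 and C7 are methylene carbons with two hydrogens each. C9 links C2 to N5, and C7 links C6 to N4.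

The products are the diene `[CH2:7]=[C:6](OC(F)(F)F)[C:2](=[CH2:9])C(F)(F)F` and dinitrogen, `N#N`. The ring is gone. The four carbons now form an open chain, C9, C2, C6, C7, and the two nitrogens leave as a separate molecule. One molecule goes in, two come out, and every atom of the reactant turns up in one of the two products.

Bond by bond: C9-N5 breaks. C7-N4 breaks. Those two are the only bonds lost, and no new pair of atoms gets joined. C9-C2 rises to a double bond. C6-C7 rises to a double bond. C2-C6 drops to a single bond. N4-N5 rises to a triple bond. That makes six bonds on my list: two that break and four that change order.

Next, what the reacting atoms carry. C2 bears a trifluoromethyl group, attached through its carbon. C6 bears a trifluoromethoxy group, attached through its oxygen. These are the only substituents on the ring. C9 and C7 carry hydrogens alone beyond their ring bonds, and N4 and N5 carry nothing beyond theirs. C9 therefore has the trifluoromethyl group on its neighbour, and C7 has the trifluoromethoxy group on its neighbour, so the two ends of the ring differ as drawn. In the diene each group stays on its own carbon: C2 and C6 are the inner carbons of the chain, and C9 and C7 are the bare methylene ends.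

Counted from the minimum at the reactant end of the path, the energies are electronic, at B3LYP-D3(BJ)/def2-SVP in the gas phase; how far a bond has come is measured by the share made of its change in Wiberg bond order from end to end of the path. This step's barrier is 9.0 kcal/mol and its reaction energy -32.6 kcal/mol. The saddle point has C9-N5 at 1.77 Å (bond order 0.62) and C7-N4 at 1.88 Å (bond order 0.55). At the saddle point the two breaking bonds have come 38% of their way on the mean; its class, 274 steps computed alike, has a median of 38%, with eight of ten from 35% to 41%: this step lies inside that span. Halved at the median of their reaction energies, -31.5 kcal/mol, these steps show a median of 38% at the saddle points of the more downhill half and of 39% in the other half: within a point of each other: in this class the two halves do not part; this step is of the more downhill half. Three classes computed alike, in the order of their median reaction energies, each with that median and with the median of how far the bonds have come at its saddle points: this step's class, 274 steps: -31.5 kcal/mol, 38%; a hetero-Diels-Alder reaction of a diene with a heterodienophile, 614 steps: -15.4 kcal/mol, 43%; a Cope rearrangement, 509 steps: -2.0 kcal/mol, 49%. On a next step of this step's class allow for 3 points to either side of the class's median: eight of ten or more of its steps lie within that. This step's reaction energy is better taken from ωB97M-V/def2-TZVP, which on the same geometries gives -37.9 kcal/mol. At ωB97M-V/def2-TZVP the median reaction energy for this step's class would be about -36 kcal/mol in place of -31.5 kcal/mol.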